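In `C[C:3]#[N+:7][CH2-:4].C[C:6]#[C:5]C(F)F>>C[C:3]1=[N:7][CH2:4][C:6](C)=[C:5]1C(F)F`, a methyl group sits on C3 of the nitrile ylide, and C4 at its other end is a methylene carbon; on the alkyne, C6 carries a methyl group and C5 a difluoromethyl group. As drawn, from left to right, this step is a 1,3-dipolar cycloaddition of a nitrile ylide to an alkyne. The ylide `[CH2-:4][N+:7]#[C:3]C` is a chain of three reacting atoms, with C3 triple-bonded to N7, a formal positive charge on N7 and a formal negative charge on C4. The alkyne `C[C:6]#[C:5]C(F)F` brings C5 and C6, joined by a triple bond. Two bonds form: C3-C5 joins the methyl-bearing end of the ylide to the alkyne carbon with the difluoromethyl group, and C4-C6 joins the methylene end to the alkyne carbon with the methyl group. The product `C[C:3]1=[N:7][CH2:4][C:6](C)=[C:5]1C(F)F` has a new five-membered ring made of C3, N7, C4, C6 and C5 and carries no formal charges. In that ring, a double bond links C3 and N7, C4 is a methylene carbon, and C5-C6 is a double bond. Barriers from the complex of the two partners, in electronic energy, in the gas phase, on geometries optimised at B3LYP-D3(BJ)/def2-SVP. 7.2 kcal/mol at B3LYP-D3(BJ)/def2-SVP, 8.7 kcal/mol at ωB97M-V/def2-TZVP: this step's barrier moves by +1.5 kcal/mol between the two. Its class, 42 steps computed alike, has a median of +1.2 kcal/mol for that change, with eight of ten from +0.4 kcal/mol to +1.8 kcal/mol: this step lies inside that span. To estimate the barrier at ωB97M-V/def2-TZVP of a next step computed alike, take its barrier at B3LYP-D3(BJ)/def2-SVP, add the median of the class and keep 0.8 kcal/mol as allowance; eight of ten or more of the counted steps lay inside. Taken as it is, this step's barrier at B3LYP-D3(BJ)/def2-SVP misses the one at ωB97M-V/def2-TZVP by 1.5 kcal/mol; with the median added the sum reads 8.4 kcal/mol and misses by 0.3 kcal/mol: within the allowance. This step is one of the 42 steps counted.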